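Groups at the reacting atoms, as drawn in `Fc1cccc([C@@H:7]2[CH:1]=[CH:2][CH2:8][CH:3]=[CH:4]2)c1>>Fc1cccc(-[c:7]2[cH:1][cH:2][cH:8][cH:3][cH:4]2)c1.[H][H]`: C7 carries the fluorophenyl group, with its fluorine meta to the ring junction, and one hydrogen, H7, while C8 carries two hydrogens, one of them H8.

As drawn, from left to right, this step is a loss of dihydrogen from a cyclohexa-1,4-diene to an arene.

Left side: one molecule, with a ring of six carbons at its centre. C7 is bonded to C1 and C4, C1 is double-bonded to C2, C3 is double-bonded to C4, and C2 and C3 both end on C8. C7 and C8 stand opposite each other in the ring, with no bond between them, and each lies between two alkene carbons. Right side: two separate molecules. One is dihydrogen, made up of H7 and H8. The other is a biaryl: a benzene ring joined through C7 to the fluorophenyl ring. The new bond is H7-H8. Gone are H7-C7 and C8-H8. C7 ends up with no hydrogen, and C8 ends up with one. The ring bonds C7-C1, C7-C4, C2-C8 and C8-C3, single on the left, gain double-bond character in the new arene ring. C1-C2 and C3-C4 are drawn double on the left and stand as arene ring bonds on the right.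

One set of geometries, optimised at B3LYP-D3(BJ)/def2-SVP, serves both levels; each reaction energy is taken between the separate, relaxed molecules of the two sides; all energies are electronic energies in the gas phase. The reaction energy of this step is -5.2 kcal/mol at B3LYP-D3(BJ)/def2-SVP, -1.6 kcal/mol at ωB97M-V/def2-TZVP; that is a shift of +3.6 kcal/mol. Over 117 counted steps of this class, shifts run from +2.3 kcal/mol to +3.5 kcal/mol in eight cases of ten, with a median of +2.7 kcal/mol; this step, one of those counted, lies over that span. As to a further step of the class, the estimate of the reaction energy at ωB97M-V/def2-TZVP is the value at B3LYP-D3(BJ)/def2-SVP plus 2.7 kcal/mol; the margin is 0.8 kcal/mol, as far as that span reaches from the median; that margin is on the change of level alone. This step by the rule: -5.2 kcal/mol plus 2.7 kcal/mol comes to -2.5 kcal/mol, where ωB97M-V/def2-TZVP gives -1.6 kcal/mol; the difference, 0.9 kcal/mol, is outside the margin.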